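What is the barrier of the step `CC(=O)/[CH:2]=[N+:3](/C)[O-:7].CC/[CH:5]=[CH:8]/C=O>>CC[C@@H:5]1[C@H:2](C(C)=O)[N:3](C)[O:7][C@H:8]1C=O`, and which numbers can carry that name?

As drawn, C2 bears an acetyl group and one hydrogen and stands double-bonded to N3, which carries a methyl group and O7. C5 bears an ethyl group, C8 bears a formyl group, and C5 and C8 share the double bond of the alkene. The new bonds C2-C5 and O7-C8 form, and the ring that closes holds the five atoms C2, N3, O7, C8 and C5. C2-N3 drops to a single bond and C5-C8 drops to a single bond. As drawn, from left to right, this step is a 1,3-dipolar cycloaddition of a nitrone to an alkene.

From the structures alone, a forecaster would look first at the substituents on the nitrone. The forecaster reasoned that the acetyl group on C2 would make the nitrone less electron-rich and that this would raise the barrier. It judged both partners to be electron-poor, and it thought the frontier orbital match mediocre. The ethyl group on C5 should add a further cost at the bond to C2. The forecaster argued that the step would trade two pi bonds for two sigma bonds, and it concluded that energy should be released. It reasoned that conjugation would be lost in the nitrone with its acetyl group and in the unsaturated aldehyde, and that this would trim the gain.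

For what comes now, energies are given in electronic energy at ωB97M-V/def2-TZVP//B3LYP-D3(BJ)/def2-SVP in the gas phase and a barrier is counted from the separated molecules, unless something else is named. The calculation gives a barrier of 12.3 kcal/mol at ωB97M-V/def2-TZVP//B3LYP-D3(BJ)/def2-SVP in the gas phase, in electronic energy, above the separated molecules. The blind forecast of 17.0 kcal/mol for the barrier in electronic energy above the separated molecules at ωB97M-V/def2-TZVP//B3LYP-D3(BJ)/def2-SVP in the gas phase was 4.7 kcal/mol too high.

This bare electronic figure is the starting point for the other kinds of energy. With zero-point energy, the saddle point has a barrier of 13.7 kcal/mol at ωB97M-V/def2-TZVP//B3LYP-D3(BJ)/def2-SVP in the gas phase, in electronic energy with zero-point energy, above the separated molecules. Enthalpy comes next and shows a barrier of 13.2 kcal/mol at ωB97M-V/def2-TZVP//B3LYP-D3(BJ)/def2-SVP in the gas phase, in enthalpy, above the separated molecules.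

The activation quantity that enters a rate constant compares the transition state with the separated reactants, each in its standard state, at a fixed temperature and pressure. In its harmonic form, that quantity comes to a barrier of 27.0 kcal/mol at ωB97M-V/def2-TZVP//B3LYP-D3(BJ)/def2-SVP in the gas phase, in free energy (harmonic, 1 atm), above the separated molecules. Grimme's treatment of the low modes leads to a barrier of 27.7 kcal/mol at ωB97M-V/def2-TZVP//B3LYP-D3(BJ)/def2-SVP in the gas phase, in free energy (low modes after Grimme, 1 atm), above the separated molecules. On the molar standard state, the harmonic treatment yields a barrier of 25.1 kcal/mol at ωB97M-V/def2-TZVP//B3LYP-D3(BJ)/def2-SVP in the gas phase, in free energy (harmonic, 1 M), above the separated molecules, and the low modes after Grimme yield a barrier of 25.8 kcal/mol at ωB97M-V/def2-TZVP//B3LYP-D3(BJ)/def2-SVP in the gas phase, in free energy (low modes after Grimme, 1 M), above the separated molecules.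

The product is `CC[C@H]1[C@H](C=O)ON(C)[C@H]1C(C)=O`. The step ends with a -27.3 kcal/mol reaction energy at ωB97M-V/def2-TZVP//B3LYP-D3(BJ)/def2-SVP in the gas phase, in electronic energy, between the separate, relaxed molecules of the two sides. The blind forecast of -24.0 kcal/mol for the reaction energy in electronic energy between the separate, relaxed molecules of the two sides at ωB97M-V/def2-TZVP//B3LYP-D3(BJ)/def2-SVP in the gas phase was 3.3 kcal/mol too high. The path has a -19.5 kcal/mol reaction energy at ωB97M-V/def2-TZVP//B3LYP-D3(BJ)/def2-SVP in the gas phase, in electronic energy, between the minima at the two ends of the path. The same path also has a -10.1 kcal/mol reaction energy at B3LYP-D3(BJ)/def2-SVP in the gas phase, in electronic energy, between the minima at the two ends of the path.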